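The ring of `O=[c:4]1[o:9][c:8](-c2ccc(-c3ccco3)s2)[n:1][s:6]1` has five atoms: C4, O9, C8, N1 and S6. C4 is a carbonyl carbon, held between the ring oxygen O9 and the ring sulfur S6. C8 lies between O9 and N1 and carries a thiophene ring, which in turn bears a furan ring. The nitrogen and the sulfur are neighbours in the ring and remain bonded in the product. The reaction as drawn is `O=[c:4]1[o:9][c:8](-c2ccc(-c3ccco3)s2)[n:1][s:6]1>>O=[C:4]=[O:9].c1coc(-c2ccc([C:8]#[N+:1][S-:6])s2)c1`. The step drawn here, read from left to right, is a loss of carbon dioxide from a 1,3,4-oxathiazol-2-one to a nitrile sulfide. Two bonds break, C8-O9 and S6-C4. C4-O9 rises to a double bond, and C4 leaves with both of its oxygens. C8-N1 stands as a triple bond in the drawn product, where the nitrogen bears a positive and the sulfur a negative formal charge. How high is the saddle point between the ring and these two fragments? And when that height is called the barrier, which number is meant, given that the kind of energy, the level and the medium can each be changed?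

Energies are given in electronic energy at ωB97M-V/def2-TZVP//B3LYP-D3(BJ)/def2-SVP in the gas phase, unless something else is named, and a barrier is counted from the reactant at its lowest located minimum. The saddle point of this step has a 41.9 kcal/mol barrier in electronic energy above the reactant at its lowest located minimum at ωB97M-V/def2-TZVP//B3LYP-D3(BJ)/def2-SVP in the gas phase. Vibrations enter next, and the zero-point correction brings a 39.8 kcal/mol barrier in electronic energy with zero-point energy above the reactant at its lowest located minimum at ωB97M-V/def2-TZVP//B3LYP-D3(BJ)/def2-SVP in the gas phase. Thermal terms then give a 40.4 kcal/mol barrier in enthalpy above the reactant at its lowest located minimum at ωB97M-V/def2-TZVP//B3LYP-D3(BJ)/def2-SVP in the gas phase. The step comes out with a 38.3 kcal/mol barrier in free energy (harmonic, 1 atm) above the reactant at its lowest located minimum at ωB97M-V/def2-TZVP//B3LYP-D3(BJ)/def2-SVP in the gas phase. Another treatment of the low modes leads to a 38.9 kcal/mol barrier in free energy (low modes after Grimme, 1 atm) above the reactant at its lowest located minimum at ωB97M-V/def2-TZVP//B3LYP-D3(BJ)/def2-SVP in the gas phase. The standard state of a free energy for dissolved species is the fixed concentration at which each species is taken to be present, in place of a fixed gas pressure. Referred to that concentration, the harmonic treatment yields a 38.3 kcal/mol barrier in free energy (harmonic, 1 M) above the reactant at its lowest located minimum at ωB97M-V/def2-TZVP//B3LYP-D3(BJ)/def2-SVP in the gas phase. The treatment after Grimme, at the same reference, yields a 38.9 kcal/mol barrier in free energy (low modes after Grimme, 1 M) above the reactant at its lowest located minimum at ωB97M-V/def2-TZVP//B3LYP-D3(BJ)/def2-SVP in the gas phase.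

The geometries can stay as they are while the energy is evaluated anew. Keeping the structures of the saddle point and of the minima on both sides as B3LYP-D3(BJ)/def2-SVP gave them, the barrier in electronic energy above the reactant at its lowest located minimum in the gas phase is 33.8 kcal/mol at B3LYP-D3(BJ)/def2-SVP, 41.8 kcal/mol at M06-2X/6-31G(d), 40.1 kcal/mol at PBE0-D3(BJ)/def2-SVP, 40.9 kcal/mol at ωB97X-D/def2-SVP and 41.9 kcal/mol at ωB97M-V/def2-TZVP. Counted against the level of the geometry, going from B3LYP-D3(BJ)/def2-SVP to M06-2X/6-31G(d)//B3LYP-D3(BJ)/def2-SVP, in electronic energy in the gas phase, raises the barrier, counted from the reactant at its lowest located minimum, by 8.0 kcal/mol. Likewise, going from B3LYP-D3(BJ)/def2-SVP to PBE0-D3(BJ)/def2-SVP//B3LYP-D3(BJ)/def2-SVP, in electronic energy in the gas phase, raises the barrier, counted from the reactant at its lowest located minimum, by 6.3 kcal/mol. In the same way, going from B3LYP-D3(BJ)/def2-SVP to ωB97X-D/def2-SVP//B3LYP-D3(BJ)/def2-SVP, in electronic energy in the gas phase, raises the barrier, counted from the reactant at its lowest located minimum, by 7.1 kcal/mol.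

Continuum media come last, and going from the gas phase to a conductor-like polarizable continuum model of acetonitrile at B3LYP-D3(BJ)/def2-SVP, in electronic energy, lowers the barrier, counted from the reactant at its lowest located minimum, by 1.3 kcal/mol. Beside it, going from the gas phase to the SMD (solvation model based on density) continuum model of acetonitrile at B3LYP-D3(BJ)/def2-SVP, in electronic energy, lowers the barrier, counted from the reactant at its lowest located minimum, by 1.2 kcal/mol. For the next medium, going from the gas phase to a conductor-like polarizable continuum model of toluene at B3LYP-D3(BJ)/def2-SVP, in electronic energy, moves the barrier, counted from the reactant at its lowest located minimum, by 0.6 kcal/mol, which counts as about the same. Its second model completes the series, and going from the gas phase to the SMD (solvation model based on density) continuum model of toluene at B3LYP-D3(BJ)/def2-SVP, in electronic energy, moves the barrier, counted from the reactant at its lowest located minimum, by 0.8 kcal/mol, which counts as about the same.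

The step has a reaction energy in electronic energy between the minima at the two ends of the path at B3LYP-D3(BJ)/def2-SVP in the gas phase that comes to 7.8 kcal/mol. It also has a reaction energy in electronic energy between the minima at the two ends of the path at ωB97M-V/def2-TZVP//B3LYP-D3(BJ)/def2-SVP in the gas phase that comes to 17.9 kcal/mol.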